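The bonds to make in `CC(=O)[C:8]#[N+:5][O-:7].CC(C)(C)[C:6]#[CH:4]>>CC(=O)[c:8]1[n:5][o:7][c:6](C(C)(C)C)[cH:4]1` are C8-C4 and O7-C6, and no bond has to break outright. The step drawn here, read from left to right, is a 1,3-dipolar cycloaddition of a nitrile oxide to an alkyne. The nitrile oxide is `CC(=O)[C:8]#[N+:5][O-:7]`. Its reacting chain runs C8, N5, O7: C8 is triply bonded to N5, N5 carries the formal positive charge, and O7, singly bonded to N5, carries the formal negative charge. The one other group on this molecule is an acetyl group, whose carbonyl carbon is bonded directly to C8. The alkyne is `[CH:4]#[C:6]C(C)(C)C`. Its triple bond runs between C4 and C6. C4 is the terminal carbon and carries one hydrogen, while C6 carries a tert-butyl group, a quaternary carbon with three methyl groups on it. In the step as drawn, the carbon end of the nitrile oxide joins the alkyne's terminal carbon: C8 bonds to C4, and O7 bonds to C6, the carbon with the tert-butyl group. At the saddle point the reacting atoms C8, N5, O7, C6 and C4 form a ring of five atoms. In the drawn product, C8-N5 drops to a double bond and C4-C6 drops to a double bond. That product, `CC(=O)[c:8]1[cH:4][c:6](C(C)(C)C)[o:7][n:5]1`, has a new five-membered ring with oxygen and nitrogen as neighbours and no formal charges. C8 now bears the acetyl group, C4 its hydrogen, and C6 the tert-butyl group and O7. Geometries from B3LYP-D3(BJ)/def2-SVP; on them electronic energies in the gas phase, barriers from the separated molecules. From M06-2X/def2-TZVP to ωB97M-V/def2-TZVP this step's barrier goes from 11.0 kcal/mol to 9.6 kcal/mol: by -1.4 kcal/mol. The 107 steps of its class computed alike show -2.9 kcal/mol in the median for that change, eight of ten between -3.8 kcal/mol and -1.5 kcal/mol: this step lies over the upper end of that span. The barrier at M06-2X/def2-TZVP with the class's median added came within 1.4 kcal/mol of the barrier at ωB97M-V/def2-TZVP in eight of ten or more of these steps: allow for as much on a next step of the class. For this step the sum did not come within the allowance: 8.1 kcal/mol, 1.5 kcal/mol from its barrier at ωB97M-V/def2-TZVP.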